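The bonds to be broken in `CC(=O)OCC[C@@:2]1([O:5]C)[N:7]=[N:3]1>>CC(=O)OCC[C:2][O:5]C.[N:7]#[N:3]` are C2-N7 and C2-N3. The step drawn here, read from left to right, is a loss of dinitrogen from a diazirine to a carbene. No bond between new partners forms as drawn. The reactant, `C[O:5][C:2]1(CCOC(C)=O)[N:7]=[N:3]1`, holds a three-membered ring of one carbon and two nitrogens. C2 is the ring carbon, and N7 and N3 are the ring nitrogens. Each nitrogen is joined to C2 by a single bond, and the two are joined to each other by the double bond N7-N3. Neither nitrogen carries a substituent. C2 carries no hydrogen: its four bonds go to N7, N3, O5 and the first carbon of a side chain. O5 belongs to a methoxy group, and its methyl group stays on it on both sides of the arrow. The side chain consists of two methylene groups and, at its end, the ester oxygen of an acetate group. None of its atoms carries a label, and none of its bonds is among those that change. Both ring bonds to C2 are lost, and the ring with them. N7 and N3 end up as `[N:7]#[N:3]`, where N7-N3 is drawn as a triple bond. The other product, `C[O:5][C:2]CCOC(C)=O`, has a C2 that bears two bonds, one to O5 and one to the side chain, and no hydrogen. O5-C2 is drawn as a single bond on both sides of the arrow. Formal charges are zero on every atom of all three species as drawn. Both barriers are electronic energies in the gas phase, counted from the reactant at its lowest located minimum, on geometries from B3LYP-D3(BJ)/def2-SVP. +0.6 kcal/mol: by so much this step's barrier moves from B3LYP/def2-SVP, 27.8 kcal/mol, to B3LYP-D3(BJ)/def2-SVP, 28.4 kcal/mol. The class's own record, 56 steps computed alike: a median move of -0.2 kcal/mol, eight of ten from -0.9 kcal/mol to +0.7 kcal/mol: this step lies inside that span. A small median move, -0.2 kcal/mol: what counts on a next step of this class computed alike is the allowance, 0.9 kcal/mol around the barrier at B3LYP/def2-SVP with the median added: it held in eight of ten or more of these steps. For this step the sum is 27.6 kcal/mol and the barrier at B3LYP-D3(BJ)/def2-SVP 28.4 kcal/mol: 0.8 kcal/mol apart, within the allowance; taken as it is, the barrier at B3LYP/def2-SVP misses that at B3LYP-D3(BJ)/def2-SVP by 0.6 kcal/mol; this step is one of the 56 steps counted.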